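`FC(F)(F)[C:6]1=[C:3](C(F)(F)F)[C@@H:4]2O[C@H:8]1[CH:7]=[CH:5]2>>FC(F)(F)[C:6]#[C:3]C(F)(F)F.o1[cH:4][cH:5][cH:7][cH:8]1`

`FC(F)(F)[C:6]1=[C:3](C(F)(F)F)[C@:4]2(c3ccco3)O[C@H:8]1[CH:7]=[CH:5]2>>FC(F)(F)[C:6]#[C:3]C(F)(F)F.c1coc(-[c:4]2o[cH:8][cH:7][cH:5]2)c1`

Each of the two reactions drawn here, read from left to right, is a retro-Diels-Alder loss of an alkyne from a 7-oxanorbornadiene to a furan.

The bicyclic core is the same in the hydrogen member and the 2-furyl member. A carbon ring runs through C3, C4, C5, C7, C8 and C6, and an unlabelled oxygen atom bridges C4 and C8. C3 and C6 are joined by a double bond, and each of them carries a trifluoromethyl group. C5 and C7 are joined by a second double bond, and each of them carries a hydrogen atom, as does C8. In both members the two bonds that break are C4-C3 and C8-C6, and no new bond forms between separate atoms. C6-C3 is a double bond in the reactant and a triple bond in the alkyne. C4-C5 and C7-C8 are single bonds in the reactant and double bonds in the furan ring, while C5-C7 drops to a single bond. The bridging oxygen atom stays bonded to C4 and C8 and becomes the furan ring oxygen. The one group that differs stands on C4: a hydrogen atom in the hydrogen member, a 2-furyl group in the 2-furyl member. It therefore sits directly on a reacting atom, at one end of a breaking bond. Both members give the same alkyne, with a trifluoromethyl group on each of C3 and C6. The hydrogen member gives unsubstituted furan. The 2-furyl member gives a furan bearing the 2-furyl group on C4, with two furan rings joined by one carbon-carbon bond.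

Either member's barrier starts from the reactant at its lowest located minimum; both levels use one set of geometries, optimised at B3LYP-D3(BJ)/def2-SVP; electronic energy and the gas phase apply to every barrier here; two barriers that lie 1.0 kcal/mol or less apart count as too close to call.

At M06-2X/def2-TZVP one finds a barrier of 34.0 kcal/mol for the hydrogen member and of 30.9 kcal/mol for the 2-furyl member; between the two lies a gap of 3.1 kcal/mol, the 2-furyl member being the lower.

The barriers at ωB97M-V/def2-TZVP are 37.9 kcal/mol for the hydrogen member and 35.5 kcal/mol for the 2-furyl member: the 2-furyl member has the lower barrier, by 2.4 kcal/mol.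

The hydrogen member's barrier moves by +3.9 kcal/mol from M06-2X/def2-TZVP to ωB97M-V/def2-TZVP, the 2-furyl member's by +4.6 kcal/mol; the gap between the two, counted as the 2-furyl member's barrier less the hydrogen member's, changes from -3.1 kcal/mol to -2.4 kcal/mol, by 0.7 kcal/mol.

Over 202 counted pairs, made of 157 reactions of this class, the same change of level moves a barrier by 3.9 kcal/mol in the median and a pair's gap by 0.2 kcal/mol, sizes without sign; eight of ten gaps move by 0.4 kcal/mol or less; counted over the 83 pairs whose gap is called at M06-2X/def2-TZVP: the same order at ωB97M-V/def2-TZVP in 77, the other order in none, too close to call in 6; this pair is one of those counted.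

Should a further pair of this class come up, the gap at ωB97M-V/def2-TZVP is usually found within 0.4 kcal/mol of the gap at M06-2X/def2-TZVP; against a gap's 0.2 kcal/mol, a barrier's own median move is 3.9 kcal/mol: twice as much or more; these numbers leave aside how near either level comes to the truth.

For this pair the gap's move is 0.7 kcal/mol: beyond the 0.4 kcal/mol that covers eight cases of ten; the 2-furyl member has the lower barrier at M06-2X/def2-TZVP and at ωB97M-V/def2-TZVP alike: the order holds.

How often such an estimate holds was counted on some computed cases of the class; for further cases it may hold less often.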